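The diene `[CH2:7]=[CH:2][C:4](=[CH2:3])Cl` carries its chlorine on C4. C3 is the methylene end next to that carbon. On the other side of C4 stands C2, which ends in the methylene C7. The dienophile `[CH2:9]=[C:5]1CC(=O)OC1=O` is a five-membered ring with an exocyclic double bond C5-C9. C5 is bonded to a ring carbonyl carbon and to a ring methylene, and C9 is a methylene end.

Which bonds can form? Each path joins the two ends of the diene to the two ends of C5-C9. On the meta paths C3-C5 forms and C7-C9 forms. On the para paths C7-C5 forms and C3-C9 forms. In all four, C2-C4 rises to a double bond while C2-C7, C3-C4 and C5-C9 drop to single bonds, and the reacting atoms form a ring of six atoms at the transition state. Each pairing has an exo and an endo path, which gives four names: exo meta, endo para, endo meta and exo para. The meta pairing leads to `O=C1C[C@]2(CCC=C(Cl)C2)C(=O)O1`. The para pairing leads to `O=C1C[C@]2(CC=C(Cl)CC2)C(=O)O1` on the endo path and to `O=C1C[C@@]2(CC=C(Cl)CC2)C(=O)O1` on the exo path. These are mirror images, and the hand drawn is arbitrary, as each para path gives both.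

What should the structures alone lead one to expect? The forecaster reasoned that the chlorine would enlarge the orbital coefficient on the remote terminus C7, which is probably mistaken, as the larger HOMO coefficient should lie on the nearer terminus C3. It reasoned that the para pairing would suit the orbital coefficients of the two molecules. The forecaster argued that the para pairing should also keep C5 away from C3. The forecaster expected that the two para paths would lie below the two meta paths. The forecaster reasoned that the carbonyl on C5 would bring some orbital stabilisation to the endo geometry. It judged that the regiochemical factor would outweigh this one. It expected that endo would lead exo within each pair.

Now the four barriers. Unless something else is named, an energy here is an electronic energy at ωB97M-V/def2-TZVP on geometries from B3LYP-D3(BJ)/def2-SVP in the gas phase, and a barrier is counted from the separated molecules. The blind forecast that the barriers would rise in the order the endo para path, the exo para path, the endo meta path and the exo meta path does not hold: in rising order of the barrier in electronic energy above the separated molecules at ωB97M-V/def2-TZVP//B3LYP-D3(BJ)/def2-SVP in the gas phase: the exo para path, 16.3 kcal/mol, and the endo para path, 16.6 kcal/mol, and the exo meta path, 16.8 kcal/mol, about the same; the endo meta path, 18.1 kcal/mol.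

What of the two para paths? The barrier in electronic energy above the separated molecules at ωB97M-V/def2-TZVP//B3LYP-D3(BJ)/def2-SVP in the gas phase of the exo para path and that of the endo para path lie 0.3 kcal/mol apart, which counts as about the same. In the calculation, the exo para path and the endo para path lie too close to name a winner.

How do the two meta paths stand beside the exo para path? The barrier in electronic energy above the separated molecules at ωB97M-V/def2-TZVP//B3LYP-D3(BJ)/def2-SVP in the gas phase of the exo para path and that of the exo meta path lie 0.5 kcal/mol apart, which counts as about the same. For the remaining path, the barrier in electronic energy above the separated molecules at ωB97M-V/def2-TZVP//B3LYP-D3(BJ)/def2-SVP in the gas phase of the endo meta path lies 1.8 kcal/mol above that of the exo para path. Across the series the calculation comes to a range of 1.8 kcal/mol between the lowest and the highest value of the barrier in electronic energy above the separated molecules at ωB97M-V/def2-TZVP//B3LYP-D3(BJ)/def2-SVP in the gas phase in the series.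

The transition states come next. The bond orders are of Wiberg's kind, in the IAO basis and the charges are IAO charges, at B3LYP-D3(BJ)/def2-SVP. The transition state is early in all four paths. Among the meta paths, on average the two forming bonds stand at 35% of their change in bond order at the transition state of the exo meta path, and on average the two forming bonds stand at 35% of their change in bond order at the transition state of the endo meta path. Among the para paths, on average the two forming bonds stand at 34% of their change in bond order at the transition state of the endo para path, and on average the two forming bonds stand at 35% of their change in bond order at the transition state of the exo para path.

How evenly do the two forming bonds share that change? In rising order of the synchronicity at the transition state: the endo para path, 0.63, and the exo para path, 0.66, about the same; the endo meta path, 0.73, and the exo meta path, 0.75, about the same. For the para pairing, at the transition state of the endo para path, C3-C9 is further along than C7-C5, and at the transition state of the exo para path, C3-C9 is further along than C7-C5. On the meta side, at the transition state of the endo meta path, C3-C5 is less advanced than C7-C9.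

The two reacting carbons of the dienophile carry charges too. The optimised structures have C5 with a charge of -0.07 e at the transition state of the exo meta path beside C9 with a charge of -0.25 e. For comparison, the calculation has C5 with a charge of -0.09 e at the transition state of the endo para path beside C9 with a charge of -0.23 e.

What does each path come to at its product side? In rising order of the reaction energy in electronic energy between the separate, relaxed molecules of the two sides at ωB97M-V/def2-TZVP//B3LYP-D3(BJ)/def2-SVP in the gas phase: the endo meta path, -48.3 kcal/mol, and the exo meta path, -48.3 kcal/mol, about the same; the endo para path, -47.2 kcal/mol, and the exo para path, -47.2 kcal/mol, about the same.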